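Student: How high is the barrier when the formyl group in `[H]/N=C\C(=O)C(C)C=O` shifts from carbon to oxygen, and what does the saddle point look like?

Tutor: Let us take it as a forecaster did who had only the drawn structures and no number. The forecaster pictured the step as a formyl shift in which four atoms would be engaged in a small ring at the transition state. It reasoned that such a ring should allow poor overlap between the bond that breaks and the bond that forms. The forecaster thought that the formyl carbon would be a good electrophile for the incoming oxygen, and it thought that the neighbouring groups would help only slightly. The forecaster argued that, with no acid or base at hand, the carbon-carbon bond would have to give way largely while the carbon-oxygen bond would still contribute little, so it expected a costly climb. The forecaster judged that the product should be somewhat less stable than the reactant, so it expected a central transition state. It expected a clearly stretched breaking bond, and it expected a forming bond still longer than an ester bond.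

Now read the labelled reaction yourself: `[H]/N=C\[C:1](=[O:6])[CH:3](C)[CH:4]=O>>[H]/N=C\[C:1]([O:6][CH:4]=O)=[CH:3]\C`. In the reactant, C3 carries a methyl group and the formyl carbon C4, and C1 bears the oxygen O6. In the product, C4 sits on O6. Between the two pictures, C4-O6 forms and C3-C4 breaks. C3-C1 rises to a double bond, and C1-O6 drops to a single bond. The atoms C1, O6, C4 and C3 make up a ring of four at the saddle point.

For the geometry of that ring, the calculation gives lengths of 1.81 Å for C4-O6 and 2.08 Å for C3-C4 at the transition state. A word on terms: by bond order is meant the Wiberg bond order in the IAO basis, by charge the IAO charge, at B3LYP-D3(BJ)/def2-SVP on the data set's geometries. The calculation assigns a bond order of 0.46 for C4-O6 at the transition state and a bond order of 0.41 for C3-C4. The two bonds of the ring that persist show a bond order of 1.30 for C3-C1 and a bond order of 1.37 for C1-O6. On how far each of the two bonds has come: C4-O6 stands at 43% of its change in bond order, and C3-C4 stands at 59% of its change in bond order. For the pair, the two forming and breaking bonds have made 51% of their change in bond order on average, and the calculation gives a synchronicity of 0.85 at the transition state. The charges in the ring come out as a charge of 0.32 e on C4 at the transition state, a charge of -0.25 e on C3 and a charge of -0.41 e on O6.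

Now your question about the height. The convention comes beforehand: energies are given in electronic energy at B3LYP-D3/TZVP in the gas phase, unless something else is named, and a barrier is counted from the reactant as the data set optimised it on its own. The energies are the RGD1 data set's own, at B3LYP-D3/TZVP; the set assigned the saddle point to this reaction with a trained classifier and reports no path followed from it at a DFT level; bond orders and charges are ours, at B3LYP-D3(BJ)/def2-SVP on the data set's geometries. For the forward step the calculation gives a 47.9 kcal/mol barrier in electronic energy at B3LYP-D3/TZVP in the gas phase (above the reactant as the data set optimised it on its own). Between the two sides it gives a reaction energy of -1.4 kcal/mol in electronic energy at B3LYP-D3/TZVP in the gas phase (between the molecules of the two sides, each as the data set optimised it on its own). For the way back it gives a 49.4 kcal/mol reverse barrier in electronic energy at B3LYP-D3/TZVP in the gas phase (above the product as the data set optimised it on its own).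

That leaves the verdicts, item by item. On the height: the blind forecast of 40.0 kcal/mol for the barrier in electronic energy at B3LYP-D3/TZVP in the gas phase (above the reactant as the data set optimised it on its own) came out 7.9 kcal/mol too low. On the forming bond: the blind forecast of 1.85 Å for C4-O6 at the transition state came out 0.04 Å too long, which counts as a hit. On the breaking bond: the forecast of 2.05 Å for C3-C4 came out 0.03 Å too short, which counts as a hit. On the position of the saddle point: the blind forecast that the transition state would be central holds: this is a central transition state.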